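`C[CH2:7][C:5](=O)[CH:6](C)[CH:9]=O`

Notes to self, reading the drawing: C5 is a ketone carbon with an ethyl group on one side and C6 on the other, and C6 carries a methyl group, one hydrogen and the formyl carbon C9. The reaction as drawn: `C[CH2:7][C:5](=O)[CH:6](C)[CH:9]=O>>C[CH:6]=[C:5]=O.C[CH2:7][CH:9]=O`. The bonds that change in this step: a carbon-carbon bond forms, two carbon-carbon bonds break and a carbon-carbon single bond becomes a double bond; the members of its class, steps that start from one molecule, drawn from two public data sets and recomputed here, share this pattern. Membership goes by the changing bonds and by which of them share an atom, not by what else the molecule bears; the largest member has 10 non-hydrogen atoms.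

The single reactant is `C[CH2:7][C:5](=O)[CH:6](C)[CH:9]=O`, an open chain with two carbonyl groups, a ketone at C5 and an aldehyde at C9, and both carbonyl carbons are bonded to C6. C7 is the methylene carbon of the ethyl group, so it bears a methyl group and two hydrogens. C9 bears its oxygen and one hydrogen. Now the changes, atom by atom. C6-C9 breaks and C7-C5 breaks. C7-C9 forms, and C6-C5 rises to a double bond. At the saddle point the reacting atoms C5, C6, C9 and C7 form a ring of four atoms. The products are `C[CH:6]=[C:5]=O`, a ketene in which C5 bears double bonds to C6 and to its oxygen, and `C[CH2:7][CH:9]=O`, propanal, in which C9 bears C7 in place of C6.

Measured from the minimum at the reactant end of the path, the two barriers share one level, B3LYP-D3(BJ)/def2-SVP in the gas phase, which also gave geometries and harmonic frequencies; in this class one molecule passes through the saddle point. Vibrations keep half a quantum each even at absolute zero: the zero-point energy; its change on the way to the saddle point goes into the barrier. A correction of -2.6 kcal/mol leads from this step's barrier of 83.2 kcal/mol in electronic energy to 80.6 kcal/mol with zero-point energy. The class is counted over 406 steps: their median correction is -2.8 kcal/mol, and four in five of them fall between -3.8 kcal/mol and -2.0 kcal/mol; the step told here lies inside that range. To estimate a further step of this class, take 2.8 kcal/mol off its electronic barrier and expect to be within 1.0 kcal/mol, as for at least four in five counted steps. Checked on this step itself: 80.4 kcal/mol from the rule, 80.6 kcal/mol from the calculation, a distance of 0.2 kcal/mol, inside the margin.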